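Let us start with what the forecaster could see, and what not. It had the drawn structures, the list of bonds that change, the level and the medium. It had no energy, no distance and no bond order from the calculation.

We put the reactant on the board, `[H]/[N:9]=[CH:1]/C(C)[CH:6](C)[OH:7]`, and next to it the product, `CC([CH2:1][NH2:9])[C:6](C)=[O:7]`. An imine carbon, C1, is bonded to a carbon that bears a methyl group, and that carbon is bonded to C6. C6 carries a methyl group, the hydrogen H6 and the hydroxyl oxygen O7, which holds H7. Two hydrogens have to move. C6-H6 breaks and C1-H6 forms, while O7-H7 breaks and N9-H7 forms. On the drawing C6-O7 rises to a double bond and C1-N9 drops to a single bond. We end with a ketone on one side and a primary amine on the other.

Now the forecast. The forecaster pictured H6 travelling as a hydride-like fragment and H7 as a proton, both in the same step. It reasoned that the proton would have a comfortable way across, whereas the hydride would have to cross between two carbons that are separated by a single atom. The forecaster thought that this tight bridge, and the need to bring the two carbons toward each other, should make the step costly, and it expected the barrier to be that of a demanding hydrogen shift. The forecaster argued that a carbon-oxygen double bond gained would about pay for the carbon-nitrogen double bond given up, so it expected little driving force. With little driving force the saddle point should lie in the middle of the path, the forecaster concluded. H6 should then be shared about evenly between C6 and C1, and the forming contact was expected to be only slightly the longer one.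

Let us go through the computed structure, geometry before anything else. At the saddle point the reacting atoms form a ring of six atoms. We begin with the bond that H6 leaves, which starts from a C6-H6 distance of 1.11 Å at the reactant end of the path. The optimised saddle point has a C6-H6 distance of 1.36 Å at the transition state. The forecast of 1.33 Å for C6-H6 came out 0.03 Å too short, which counts as a hit.

Next we look across the bridge, at the contact H6 is making with the imine carbon. There we read a C1-H6 distance of 1.68 Å, against a C1-H6 distance of 1.11 Å at the product end of the path. On this distance, the blind forecast of 1.38 Å for C1-H6 at the transition state came out 0.30 Å too short.

The proton is the other traveller. For it the same structure shows an O7-H7 distance of 1.68 Å and an N9-H7 distance of 1.07 Å.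

Distances alone leave open how far each bond has come, and for that we need a convention: charges are IAO charges and bond orders are Wiberg bond orders in the IAO basis, at B3LYP-D3(BJ)/def2-SVP. On the proton side, O7-H7 has made 83% of its change in bond order at the transition state, and N9-H7 has made 80% of its change in bond order. On the hydride side, C6-H6 has made 42% of its change in bond order, and C1-H6 has made 31% of its change in bond order. As for the sequence, along the path O7-H7 changes before C6-H6, and along the path C1-H6 lags behind N9-H7. The path has a single stage. The two skeletal bonds of the ring stand at a bond order of 1.39 for C6-O7 at the transition state and a bond order of 1.42 for C1-N9. On average the four forming and breaking bonds stand at 59% of their change in bond order. Where does that place the saddle point on the path? The blind forecast that the transition state would be central holds: the saddle point is central.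

Only the energies remain, and they need their convention as well: the level is ωB97M-V/def2-TZVP//B3LYP-D3(BJ)/def2-SVP in the gas phase and the energies are given in electronic energy, unless something else is named; a barrier is counted from the minimum at the reactant end of the path. Between the two ends we find a reaction energy in electronic energy between the minima at the two ends of the path at ωB97M-V/def2-TZVP//B3LYP-D3(BJ)/def2-SVP in the gas phase that comes to -8.3 kcal/mol. At this level the step is more downhill than the forecast of little driving force suggested. For the climb we have three functionals on the same geometries. The one that supplied the structures yields a barrier of 47.5 kcal/mol in electronic energy above the minimum at the reactant end of the path at B3LYP-D3(BJ)/def2-SVP in the gas phase. A second single point returns a barrier of 52.9 kcal/mol in electronic energy above the minimum at the reactant end of the path at M06-2X/def2-TZVP//B3LYP-D3(BJ)/def2-SVP in the gas phase. The third is our reference and comes to a barrier of 51.5 kcal/mol in electronic energy above the minimum at the reactant end of the path at ωB97M-V/def2-TZVP//B3LYP-D3(BJ)/def2-SVP in the gas phase. Set against that number, the blind forecast of 46.0 kcal/mol for the barrier in electronic energy above the minimum at the reactant end of the path at ωB97M-V/def2-TZVP//B3LYP-D3(BJ)/def2-SVP in the gas phase came out 5.5 kcal/mol too low.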